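Which bonds have to be made and which broken here, and between which atoms? Take the step as drawn: `C/[C:8]([N:2]=[N+:5]=[N-:9])=[N:7]\c1ccc(Cl)cc1>>C[c:8]1[n:2][n:5][n:9][n:7]1-c1ccc(Cl)cc1`. As drawn, from left to right, this step is an azide-tetrazole ring closure.

Read the left side with me. You have a carbon, C8, that carries three things: a methyl group, a double bond to N7, and a single bond to N2. N2 is the near end of an azide chain that runs N2, N5, N9, with a double bond drawn from N2 to N5 and another from N5 to N9. Where are the formal charges? The plus sits on the central atom N5, the minus on the terminal atom N9, and the molecule as a whole is neutral. N7 carries, besides its double bond to C8, a benzene ring, and that ring has a chlorine para to N7.

Now the right side. What do you find there? A tetrazole: a five-membered ring of one carbon and four nitrogens, with no formal charge on any atom. Walk round it and you meet C8, N2, N5, N9, N7, and then C8 again. One molecule goes in and one comes out, with the same atoms, so the two sides are isomers.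

What has to happen between the two sides? N9, at the free end of the azide, has to reach N7. N7-N9 forms: that is the one new bond of the step, and it closes the ring. No bond breaks outright, and every pair of atoms joined on the left is still joined on the right. C8-N2 rises to a double bond, and N7-C8 and N2-N5 each drop to a single bond. N5 and N9 stay bonded and end up as neighbours in the ring.

And what sits on the reacting atoms? The methyl group stays on C8 and the chlorophenyl group stays on N7. C8 and N7 are bonded to each other, so in the product these two groups stand on neighbouring ring atoms. N2, N5 and N9 carry no substituent on either side of the arrow.

Energies are electronic, at B3LYP-D3(BJ)/def2-SVP in the gas phase, counted from the minimum at the reactant end of the path; how far a bond has come means the share made of its change in Wiberg bond order between the path's two ends. 14.3 kcal/mol up to the saddle point, -11.3 kcal/mol from end to end of the path. The saddle point in numbers: N7-N9 2.16 Å (bond order 0.33). 25%: so far the forming bond has come at the saddle point; over 382 steps of the class, computed alike, the median is 36%, and the middle eight tenths run from 23% to 39%: this step lies inside that span. Halved at the median of their reaction energies, +0.9 kcal/mol, these steps show a median of 25% at the saddle points of the half with the lower reaction energies and of 38% in the other half: in this class the bonds have come less far at the saddle points of the steps with the lower reaction energies; this step is of the half with the lower reaction energies. From class to class: of the 87 classes computed alike, the third whose median reaction energies are the most downhill (-107.9 kcal/mol to -31.5 kcal/mol) has its classes' saddle points at a median of 27%, the middle third 39%, the third at the uphill end (-9.5 kcal/mol to +39.7 kcal/mol) 51%; this step's class, at +0.9 kcal/mol, is of the last third; for related steps textbooks know this direction, the more downhill the earlier the saddle point, as the Hammond postulate. A next step of this step's class has 13 points to allow for around the class's median: eight of ten or more of its steps keep within that; less far the lower that next step's reaction energy. At the more reliable ωB97M-V/def2-TZVP the median reaction energy for this step's class would be about -5 kcal/mol in place of +0.9 kcal/mol, so over half of the steps counted for it are downhill, not uphill.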